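`C[N-:4][N+:5]#[C:1]c1ccc(F)cc1.C[C:8]#[C:9]C(F)(F)F`

Both reactions start from the same molecule, `C[N-:4][N+:5]#[C:1]c1ccc(F)cc1`, whose chain N4, N5, C1 carries a methyl group on N4 and a fluorophenyl ring on C1. Both also bring a carbon-carbon triple bond between C8 and C9, with a methyl group on C8. In each reaction two new bonds are drawn, C1-C9 and N4-C8, and the atoms C1, N5, N4, C8 and C9 close into a five-membered ring.

What is changed is the group on C9. In one member it is the trifluoromethyl group, in `C[C:8]#[C:9]C(F)(F)F`, and the reaction reads `C[N-:4][N+:5]#[C:1]c1ccc(F)cc1.C[C:8]#[C:9]C(F)(F)F>>C[n:4]1[n:5][c:1](-c2ccc(F)cc2)[c:9](C(F)(F)F)[c:8]1C`. In the other it is the hydroxymethyl group, in `C[C:8]#[C:9]CO`, and the reaction reads `C[N-:4][N+:5]#[C:1]c1ccc(F)cc1.C[C:8]#[C:9]CO>>C[n:4]1[n:5][c:1](-c2ccc(F)cc2)[c:9](CO)[c:8]1C`. The varied group sits directly on C9, an atom of the new bond C1-C9. C8, the carbon of the new bond N4-C8, stands next to C9.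

How high is the barrier in each member? Does the change at C9 show up in the bond it touches, in the bond at the other end of the triple bond, or in both? What charge sits on each of the two carbons of the triple bond?

Unless something else is named, an energy here is an electronic energy at ωB97M-V/def2-TZVP on geometries from B3LYP-D3(BJ)/def2-SVP in the gas phase and a barrier is counted from the separated molecules. Going from the trifluoromethyl member to the hydroxymethyl member raises the barrier in electronic energy above the separated molecules at ωB97M-V/def2-TZVP//B3LYP-D3(BJ)/def2-SVP in the gas phase by 4.4 kcal/mol, from 3.1 kcal/mol to 7.5 kcal/mol.

Now the two transition states. By bond order is meant the Wiberg bond order in the IAO basis, by charge the IAO charge, at B3LYP-D3(BJ)/def2-SVP. The new bond at the changed carbon comes up next. In the calculation, C1-C9 at the transition state of the hydroxymethyl member, 2.37 Å, is shorter than that bond at the transition state of the trifluoromethyl member, 2.41 Å. At the other end of the forming ring, the two members are about the same in the N4-C8 distance and the charge on N4, all at the transition state.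

How evenly do the two new bonds change within each member? N4-C8 and C1-C9 are about equally far along at the transition state of the trifluoromethyl member, and at the transition state of the hydroxymethyl member, C1-C9 and N4-C8 are about equally far along. Where along the path do the two saddle points stand? The transition state is early in both members. The step ends in the substituted ring, and the reaction energy in electronic energy between the separate, relaxed molecules of the two sides at ωB97M-V/def2-TZVP//B3LYP-D3(BJ)/def2-SVP in the gas phase for the hydroxymethyl member, -114.1 kcal/mol, is higher than that for the trifluoromethyl member, -117.3 kcal/mol.

The charges at the transition state remain. On C1, the trifluoromethyl member has 0.01 e on C1 at the transition state of the trifluoromethyl member, and the hydroxymethyl member has -0.01 e on C1 at the transition state of the hydroxymethyl member. On the carbon bearing the varied group, the charge on C9 at the transition state of the hydroxymethyl member, -0.11 e, is more positive than that at the transition state of the trifluoromethyl member, -0.17 e. On its neighbour, the charge on C8 at the transition state of the trifluoromethyl member, 0.03 e, is more positive than that at the transition state of the hydroxymethyl member, -0.03 e.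

Does the charge on C8 go along with the barrier in this pair?

In this pair the lower barrier in electronic energy above the separated molecules at ωB97M-V/def2-TZVP//B3LYP-D3(BJ)/def2-SVP in the gas phase goes with the more positive charge on C8 at the transition state.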